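In `CC(=O)O[CH2:3][C:5]1([Se@@:7](C)=[O:9])CCC1`, C3 carries the acetoxy group and H3, and its neighbour C5 carries Se7. Se7 bears a methyl group and O9. The carbon ring in this molecule has four members.

What can these neighbours do to one another? The step as drawn is `CC(=O)O[CH2:3][C:5]1([Se@@:7](C)=[O:9])CCC1>>CC(=O)O[CH:3]=[C:5]1CCC1.C[Se:7][OH:9]`. H3 leaves C3 for O9: H3-O9 forms, H3-C3 breaks, and C5-Se7 breaks in the same step. C3-C5 rises to a double bond, and Se7-O9 drops to a single bond. Selenium departs with O9 and H3 as `C[Se]O`, and the ring stays on `CC(=O)OC=C1CCC1`. As drawn, from left to right, this step is a selenoxide syn elimination.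

Where do the structures come from? The saddle point and the minima on both sides were optimised at B3LYP-D3(BJ)/def2-SVP, and each other level named below is a single point on those structures.

How high is the barrier on them, what is the reaction energy, and how far does each number differ from level to level? Unless something else is named, an energy here is an electronic energy at B3LYP-D3(BJ)/def2-SVP in the gas phase and a barrier is counted from the reactant at its lowest located minimum. The calculation finds a 23.3 kcal/mol barrier above the reactant at its lowest located minimum, in electronic energy at B3LYP-D3(BJ)/def2-SVP in the gas phase. For the two sides of the step it has a reaction energy of 6.0 kcal/mol between the separate, relaxed molecules of the two sides, in electronic energy at B3LYP-D3(BJ)/def2-SVP in the gas phase.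

What happens when only the basis set changes? The new single point has a 25.3 kcal/mol barrier above the reactant at its lowest located minimum, in electronic energy at B3LYP-D3(BJ)/def2-TZVP//B3LYP-D3(BJ)/def2-SVP in the gas phase. Its figure for the two sides is a reaction energy of 3.6 kcal/mol between the separate, relaxed molecules of the two sides, in electronic energy at B3LYP-D3(BJ)/def2-TZVP//B3LYP-D3(BJ)/def2-SVP in the gas phase. As a shift, in electronic energy in the gas phase, the change from B3LYP-D3(BJ)/def2-SVP to B3LYP-D3(BJ)/def2-TZVP//B3LYP-D3(BJ)/def2-SVP raises the barrier, counted from the reactant at its lowest located minimum, by 2.0 kcal/mol.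

Now the functional changes, with the basis set of the optimisation kept. This single point yields a 24.4 kcal/mol barrier above the reactant at its lowest located minimum, in electronic energy at PBE0-D3(BJ)/def2-SVP//B3LYP-D3(BJ)/def2-SVP in the gas phase. Beside that barrier stands a reaction energy of 8.4 kcal/mol between the separate, relaxed molecules of the two sides, in electronic energy at PBE0-D3(BJ)/def2-SVP//B3LYP-D3(BJ)/def2-SVP in the gas phase.

What does the next basis set do with that functional? Here the step carries a 26.3 kcal/mol barrier above the reactant at its lowest located minimum, in electronic energy at PBE0-D3(BJ)/def2-TZVP//B3LYP-D3(BJ)/def2-SVP in the gas phase. The two sides are separated by a reaction energy of 7.0 kcal/mol between the separate, relaxed molecules of the two sides, in electronic energy at PBE0-D3(BJ)/def2-TZVP//B3LYP-D3(BJ)/def2-SVP in the gas phase. Against the level of the optimisation, in electronic energy in the gas phase, the change from B3LYP-D3(BJ)/def2-SVP to PBE0-D3(BJ)/def2-TZVP//B3LYP-D3(BJ)/def2-SVP raises the barrier, counted from the reactant at its lowest located minimum, by 3.0 kcal/mol.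

One functional remains. The last single point comes to a 29.3 kcal/mol barrier above the reactant at its lowest located minimum, in electronic energy at M06-2X/def2-TZVP//B3LYP-D3(BJ)/def2-SVP in the gas phase. For the two sides it has a reaction energy of 3.3 kcal/mol between the separate, relaxed molecules of the two sides, in electronic energy at M06-2X/def2-TZVP//B3LYP-D3(BJ)/def2-SVP in the gas phase. Its shift closes the series: in electronic energy in the gas phase, the change from B3LYP-D3(BJ)/def2-SVP to M06-2X/def2-TZVP//B3LYP-D3(BJ)/def2-SVP raises the barrier, counted from the reactant at its lowest located minimum, by 6.0 kcal/mol.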